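Read from the structures as drawn, the step is `C/[N+:5]([CH2-:2])=[CH:7]\C#N.O=[N+]([O-])[CH:1]=[CH2:9]>>C[N:5]1[CH2:2][CH2:9][C@@H:1]([N+](=O)[O-])[C@@H:7]1C#N`. As drawn, from left to right, this step is a 1,3-dipolar cycloaddition of an azomethine ylide to an alkene. The ylide is `C/[N+:5]([CH2-:2])=[CH:7]\C#N`. Its N5 carries a formal positive charge and three carbon substituents: a methyl group, the methylene end C2, and C7, to which N5 is doubly bonded. C2 bears two hydrogens and the formal negative charge. C7 bears one hydrogen and a cyano group, so the cyano group sits directly on a reacting atom of this molecule, while the methyl group stands on the nitrogen between the two reacting carbons. The alkene is nitroethene, `O=[N+]([O-])[CH:1]=[CH2:9]`. Its C1 bears one hydrogen and the nitro group, and its C9 is a methylene end with two hydrogens and no other substituent. Thus one reacting carbon of each molecule carries a nitrogen-bound or cyano substituent group, and C2 and C9 are both plain methylene carbons. Two bonds form between the molecules: C7-C1 joins the carbon bearing the cyano group to the carbon bearing the nitro group, and C2-C9 joins the two methylene ends. C1-C9 and N5-C7 each drop to a single bond. The product, `C[N:5]1[CH2:2][CH2:9][C@@H:1]([N+](=O)[O-])[C@@H:7]1C#N`, holds a new five-membered ring of one nitrogen and four carbons. In it, N5 is a neutral ring nitrogen bearing the methyl group, and the neighbouring ring carbons C7 and C1 each bear one hydrogen and their original group, cyano and nitro respectively, as two stereocentres in the drawing. Gas phase, electronic energies, barriers from the complex of the two partners; the geometries come from B3LYP-D3(BJ)/def2-SVP. The barriers here count from the complex to which the two molecules first bind: at M06-2X/def2-TZVP it lies 6.3 kcal/mol below them, and from them the barrier would read -5.3 kcal/mol, a negative number. This step's barrier reads 1.0 kcal/mol at M06-2X/def2-TZVP and 1.1 kcal/mol at ωB97M-V/def2-TZVP, a move by +0.1 kcal/mol. Over 308 steps of the class, computed alike, that change has a median of -0.3 kcal/mol; its middle eight tenths run from -0.6 kcal/mol to +0.2 kcal/mol: this step lies inside that span. Between M06-2X/def2-TZVP and ωB97M-V/def2-TZVP the class's median move is small, -0.3 kcal/mol: on a next step of this class computed alike it is the allowance that counts: 0.5 kcal/mol around the barrier at M06-2X/def2-TZVP with the median added, as in eight of ten or more of these steps. For this step too the sum came within the allowance: 0.7 kcal/mol, 0.4 kcal/mol from its barrier at ωB97M-V/def2-TZVP; without the median added the miss is 0.1 kcal/mol; this step is itself among the 308 steps counted.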